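Start where nothing has yet happened, and ask only what the drawings allow. One partner is `[CH:7]#[N+:9][CH2-:3]`, a chain of three heavy atoms: C7 at one end, N9 in the middle with a formal positive charge, and C3 at the other end as a methylene carbon with a formal negative charge. The other partner is `CC(C)/[CH:2]=[CH:4]/[N+](=O)[O-]`, an alkene in which C2 bears the isopropyl group and C4 bears the nitro group. The product is `CC(C)[C@H:2]1[CH:7]=[N:9][CH2:3][C@@H:4]1[N+](=O)[O-]`, a five-membered ring. Reading the ring atom by atom tells what has to be made. C7-C2 forms. C3-C4 forms. C2-C4, drawn double in the alkene, drops to a single bond, and C7-N9, drawn triple, drops to a double bond.

That much is bookkeeping. What remains open? How high is the climb? Where on the path does the transition state lie? Do the two new bonds close side by side, or one after the other? And how much of the ring is in place near the product end?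

To speak of a bond as partly made, a yardstick has to be named: the bond orders are of Wiberg's kind, in the IAO basis and the charges are IAO charges. To speak of heights, a convention has to be named as well: the level is B3LYP-D3(BJ)/def2-SVP in the gas phase and the energies are given in electronic energy, unless something else is named; a barrier is counted from the complex of the two partners.

Now the reactant end of the path. The things to look at there are the two carbon-carbon gaps across which the ring must close, and the energy that goes with them. In the calculation, at 2% of the stretch of the path in which the bonds change the electronic energy at B3LYP-D3(BJ)/def2-SVP in the gas phase is 1.8 kcal/mol above the complex of the two partners, with C7-C2 at 2.65 Å (bond order 0.10), C3-C4 at 2.96 Å (0.04).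

The next thing that has to be known is the top of the path and its place. Along the computed path, the transition state comes at 29% of the stretch of the path in which the bonds change. The climb to it comes out as a barrier of 4.2 kcal/mol in electronic energy above the complex of the two partners at B3LYP-D3(BJ)/def2-SVP in the gas phase. A sceptic asks at once what a second functional makes of the same geometries, and the answer is a barrier of 6.0 kcal/mol in electronic energy above the complex of the two partners at ωB97M-V/def2-TZVP//B3LYP-D3(BJ)/def2-SVP in the gas phase.

A height says nothing about sequence. Which of the two closures comes when? For that, each bond's own progress has to be followed through the stretch. For one of them, C7-C2 reaches half of its change at 42% of the stretch of the path in which the bonds change. For the other, C3-C4 reaches half of its change at 62% of that stretch. As for the sequence, along the path C3-C4 lags behind C7-C2.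

A lag raises a further question: does the path pause somewhere between the two closures? On this the computed profile is plain: the path has a single stage.

What is left is the product end. The points of interest there are again the two new ring bonds, their lengths and orders, and the energy of the system relative to where it began. Close to the end of the computed path, at 97% of the stretch of the path in which the bonds change the electronic energy at B3LYP-D3(BJ)/def2-SVP in the gas phase is 49.8 kcal/mol below the complex of the two partners, with C7-C2 at 1.54 Å (bond order 0.97), C3-C4 at 1.80 Å (0.85).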